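The bonds to be made and broken, named by their atom labels, can be read straight off the drawing: `CC(=O)O[CH2:3][CH2:5][O:4][C:2](C(F)(F)F)=[O:9]>>CC(=O)O[CH:3]=[CH2:5].FC(F)(F)[C:2](=[O:4])[OH:9]`.

The step drawn here, read from left to right, is an ester pyrolysis (syn elimination of an acid from a carboxylic or carbonic ester).

One bond has to be made, H3-O9. Two have to be broken, H3-C3 and C5-O4. The left side is a single molecule, `CC(=O)O[CH2:3][CH2:5][O:4][C:2](=[O:9])C(F)(F)F`: a two-carbon chain of C3 and C5 with an acetate ester at C3 and a trifluoroacetate ester at C5. That trifluoroacetate ester is joined to C5 through O4, and its carbonyl carbon C2 carries O9 as the double-bonded oxygen. H3 is one of the two hydrogens on C3, the carbon that bears the acetate group. The trifluoromethyl group sits on C2. The right side is two molecules. The first, `[CH2:5]=[CH:3]OC(C)=O`, is vinyl acetate, with C3 and C5 as its alkene carbons. The second, `[O:4]=[C:2]([OH:9])C(F)(F)F`, is trifluoroacetic acid, with the former H3 on O9 as its hydroxyl hydrogen and O4 as its carbonyl oxygen. C3-C5 rises to a double bond. O4-C2 rises to a double bond, and C2-O9 drops to a single bond. The six atoms H3, C3, C5, O4, C2 and O9 make up the ring of the transition state.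

The geometries, the harmonic frequencies and the energies all come from one level, B3LYP-D3(BJ)/def2-SVP in the gas phase; for both reaction energies the reactant side's energy is taken off the product side's: a difference between the separate, relaxed molecules of the two sides; the class is one in which one molecule becomes two. The correction of this step is -3.6 kcal/mol: its reaction energy is 21.8 kcal/mol in electronic energy and 18.2 kcal/mol with zero-point energy. Zero-point energy is what vibrations hold even at absolute zero; one molecule ends as two, so some vibrations have turned into free motion, and the product side holds less zero-point energy. Whatever the class, over 8,144 computed steps in which one molecule becomes two, the largest with 24 non-hydrogen atoms, the middle one of the corrections is -3.8 kcal/mol; four in five stay between -5.0 kcal/mol and -2.4 kcal/mol; for any such step of a class not counted here: take 3.8 kcal/mol off its electronic reaction energy; margin 1.4 kcal/mol. Among 226 counted steps of this class the median correction is -3.0 kcal/mol; -3.5 kcal/mol to -2.4 kcal/mol holds four in five; the step told here stands under that range. To estimate the reaction energy with zero-point energy of a further step of this class, take 3.0 kcal/mol off its electronic reaction energy and allow 0.6 kcal/mol, as far as that range reaches from the median; a margin here is on the correction alone, not on the reaction energy's own accuracy. The coarser rule, worked on this step, gives 18.0 kcal/mol where the calculation has 18.2 kcal/mol: 0.2 kcal/mol apart, inside the coarser rule's margin of 1.4 kcal/mol. The class's rule on this step: 21.8 kcal/mol less 3.0 kcal/mol gives 18.8 kcal/mol, 0.6 kcal/mol from the computed 18.2 kcal/mol, inside the class's margin of 0.6 kcal/mol; of the two the rule by the count of molecules lands nearer; a step beyond the end of the class's range that lies nearer the median can still lie inside the class's margin, which is that range's longer side.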